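`CCC(=O)[N-:5][N+:1](C)=[CH2:2].OC[C:8]#[CH:7]`

In this case the propanoyl group sits on N5, the nitrogen with the formal negative charge. N5 is bonded to N1, which carries the formal positive charge and a methyl group and is joined by a double bond to the methylene carbon C2. In the alkyne partner, the hydroxymethyl group stands on the internal carbon C8, whereas the terminal carbon C7 bears hydrogen. The step as drawn is `CCC(=O)[N-:5][N+:1](C)=[CH2:2].OC[C:8]#[CH:7]>>CCC(=O)[N:5]1[N:1](C)[CH2:2][CH:7]=[C:8]1CO`. As drawn, from left to right, this step is a 1,3-dipolar cycloaddition of an azomethine imine to an alkyne. Two bonds form, C2-C7 and N5-C8, and the five atoms N1, C2, C7, C8 and N5 make up the ring of the product. C2-N1 drops to a single bond, and C7-C8, drawn triple in the alkyne, is drawn double in the product. The hydroxymethyl group thus stands on the ring carbon bonded to N5, which keeps its propanoyl group.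

Two questions remain open from the drawing alone. How high is the barrier to this step, and what is its reaction energy? A third concerns the method: how far do these numbers differ from level to level? The saddle point and the minima on both sides were optimised at B3LYP-D3(BJ)/def2-SVP, and each other level discussed here is a single point on those structures. Here the level is B3LYP-D3(BJ)/def2-SVP in the gas phase, energies are told in electronic energy and a barrier is measured from the separated molecules, save where something else is named. The calculation finds a 3.0 kcal/mol barrier at B3LYP-D3(BJ)/def2-SVP in the gas phase, in electronic energy, above the separated molecules. Between the two sides of the step lies a reaction energy of -72.3 kcal/mol at B3LYP-D3(BJ)/def2-SVP in the gas phase, in electronic energy, between the separate, relaxed molecules of the two sides.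

What does a change of functional alone give, with the basis set kept? The single point assigns the step a 2.7 kcal/mol barrier at PBE0-D3(BJ)/def2-SVP//B3LYP-D3(BJ)/def2-SVP in the gas phase, in electronic energy, above the separated molecules. Set against B3LYP-D3(BJ)/def2-SVP, PBE0-D3(BJ)/def2-SVP//B3LYP-D3(BJ)/def2-SVP moves the barrier, counted from the separated molecules, by 0.3 kcal/mol: the two values count as about the same; both barriers are in electronic energy in the gas phase. For the two sides of the step, the same single point yields a reaction energy of -81.4 kcal/mol at PBE0-D3(BJ)/def2-SVP//B3LYP-D3(BJ)/def2-SVP in the gas phase, in electronic energy, between the separate, relaxed molecules of the two sides.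

The third level keeps that functional and changes the basis set. What do these two quantities become there? The saddle point now carries a 6.3 kcal/mol barrier at PBE0-D3(BJ)/def2-TZVP//B3LYP-D3(BJ)/def2-SVP in the gas phase, in electronic energy, above the separated molecules. Set against B3LYP-D3(BJ)/def2-SVP, PBE0-D3(BJ)/def2-TZVP//B3LYP-D3(BJ)/def2-SVP raises the barrier, counted from the separated molecules, by 3.3 kcal/mol; both barriers are in electronic energy in the gas phase. The two sides of the step are separated by a reaction energy of -72.9 kcal/mol at PBE0-D3(BJ)/def2-TZVP//B3LYP-D3(BJ)/def2-SVP in the gas phase, in electronic energy, between the separate, relaxed molecules of the two sides. Outside that comparison, ωB97M-V/def2-TZVP, which benchmarks usually find more accurate, gives this step a barrier of 9.1 kcal/mol and a reaction energy of -69.2 kcal/mol on the same geometries.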